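Picture what the forecaster had in hand: the drawn reactant `C[O:3][CH:5](C)[CH3:6]`, the drawn products `C[O+:3]=[C-:5]C` and `[CH4:6]`, and the list of bonds that change. What did it lack? Every number of the calculation.

Read the structures with me. In the reactant C5 carries O3, the hydrogen H5, the methyl carbon C6 and one further methyl group. In the products the former H5 sits on C6 as methane. C5-H5 breaks, C5-C6 breaks, and C6-H5 forms. C5, H5 and C6 are the three reacting atoms, and at the transition state they make a ring of three atoms.

How did the forecaster get to a barrier? The forecaster reasoned that making a carbene from a closed-shell ether should cost a great deal of energy. It reasoned that the lone pair on O3 would soften that cost by donating into C5. The forecaster thought that the way back, insertion of the carbene into a bond of methane, would have a barrier of its own. It reasoned that the forward barrier should be the reaction energy with that reverse barrier set on top, and it expected the functional and small basis to shave something off.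

And the geometry? The forecaster expected C5-C6 to be largely broken at the saddle point. It pictured H5 as shared between the two carbons, so C5-H5 should be clearly stretched. The forecaster concluded that a step so costly in energy would have a late transition state.

The saddle point and the energies at B97-D3/def2-mSVP are those of the data set of Grambow, Pattanaik and Green: electronic energies in the gas phase, each side as the set optimised it, the molecules of a side together as one complex. The set checked that the motion of the imaginary mode fits the bonds that change and reports no path followed down from the saddle point. Bond orders (Wiberg, IAO basis) and IAO charges are ours, at B3LYP-D3(BJ)/def2-SVP on the set's geometries, as is any energy named at that level.

You begin with the heavy-atom bond. The optimised reactant has C5-C6 at 1.53 Å in the reactant, and the saddle point has C5-C6 at 2.40 Å at the transition state. For this bond, the forecast of 2.30 Å for C5-C6 was 0.10 Å too short, which counts as a hit.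

Where is the hydrogen? The calculation places C5-H5 at 1.11 Å in the reactant, against C5-H5 at 1.20 Å at the transition state. On that length: the forecast of 1.35 Å for C5-H5 was 0.15 Å too long, which counts as a hit. The new contact stands beside it: C6-H5 at the transition state, 1.52 Å, is longer than C5-H5, 1.20 Å.

How high is the saddle point? Take the two smaller energies to begin with. The computed structures give a 56.5 kcal/mol reaction energy. For the way back there is a 19.0 kcal/mol reverse barrier above the products' complex. The forward climb comes out as a barrier above the reactant that comes to 75.5 kcal/mol. The blind forecast of 92.0 kcal/mol for the barrier was 16.5 kcal/mol too high.

How far have the bonds come? In bond order, C5-C6 has made 46% of its change in bond order at the transition state, and C5-H5 has made 29% of its change in bond order. For the forming bond, C6-H5 has made 29% of its change in bond order. Over all of them, the three forming and breaking bonds have made 35% of their change in bond order on average. As to the look of the transition state, the blind forecast that the transition state would be late does not hold: the saddle point is early.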